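In `Br[C:3]#[N+:9][O-:5].CCN(C)[C:7]#[N:4]>>CCN(C)[c:7]1[o:5][n:9][c:3](Br)[n:4]1` the bonds that have to be made are C3-N4 and O5-C7, and the bonds drawn as triple that have to give up order are C3-N9 and N4-C7. As drawn, from left to right, this step is a 1,3-dipolar cycloaddition of a nitrile oxide to a nitrile.

The nitrile oxide is a molecule of four atoms: bromine on C3, C3 joined by a triple bond to N9, and N9 joined by a single bond to O5. As drawn, N9 carries a formal positive charge and O5 a formal negative charge. The nitrile partner is a cyanamide: C7 is joined by a triple bond to N4, and the other substituent on C7 is an amino nitrogen bearing one ethyl and one methyl group. None of the bonds of that amino group changes in this step, and the bromine stays on C3. Neither reactant has a ring as drawn.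

The reacting ends pair off crosswise. C3, the carbon end of the nitrile oxide, bonds to N4, the nitrogen end of the nitrile, and O5, the oxygen end of the nitrile oxide, bonds to C7, the nitrile carbon. In a Kekulé drawing of the product, C3-N9 drops to a double bond and N4-C7 drops to a double bond.

The product is an oxadiazole, a five-membered ring of O5, N9, C3, N4 and C7, in which O5 stands between N9 and C7 and N4 stands between C3 and C7. C3 now bears the bromine and C7 the amino group, and the formal charges on N9 and O5 are gone.

Gas phase, electronic energies, barriers from the separated molecules; the geometries come from B3LYP-D3(BJ)/def2-SVP. The barrier of this step: 11.8 kcal/mol at B3LYP/def2-SVP; 7.0 kcal/mol at B3LYP-D3(BJ)/def2-SVP; the move, -4.8 kcal/mol. In its class, 56 steps computed alike, the same change comes to -4.9 kcal/mol in the median and to between -5.7 kcal/mol and -4.2 kcal/mol in eight of ten: this step lies inside that span. For a next step of this class computed alike: add the class's median to the barrier at B3LYP/def2-SVP and allow for 0.8 kcal/mol: in eight of ten or more of these steps the sum lay that near the barrier at B3LYP-D3(BJ)/def2-SVP. This step's own sum, 6.9 kcal/mol, misses its barrier at B3LYP-D3(BJ)/def2-SVP by 0.1 kcal/mol: within the allowance; without the median added the miss is 4.8 kcal/mol; this step is itself among the 56 steps counted.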